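The forecaster pictured an azide on one side and a double bond on the other. I write the step down: `Fc1cccc([N:7]=[N+:9]=[N-:5])c1.CC(=O)O[CH:2]=[CH2:4]>>CC(=O)O[C@H:2]1[N:5]=[N:9][N:7](c2cccc(F)c2)[CH2:4]1`. The step drawn here, read from left to right, is a 1,3-dipolar cycloaddition of an azide to an alkene. Partner A is `[N-:5]=[N+:9]=[N:7]c1cccc(F)c1`, which bears N5, N7 and N9, and partner B is `[CH2:4]=[CH:2]OC(C)=O`, which bears C2 and C4.

I read the drawing before anything else. N7 carries the fluorinated aryl ring. C2 carries the acetoxy group. C4 is the methylene end of the double bond. The new bonds are N7-C4 and N5-C2. Each one forms in the drawn product, and a five-membered ring closes. That ring holds C2, N5, N9, N7 and C4.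

Now I follow the forecast. The forecaster reasoned that the lone pairs on the oxygen at C2 would feed the double bond. It reasoned that the filled orbital should rise and gather on C4, while C2 should stay the electron-poorer end. The forecaster mistook N7 for the more electrophilic end of the azide, which is in fact the terminal nitrogen, N5. It thought the meta fluorine would make the azide a slightly better acceptor. It also thought the ester oxygen would be a weaker donor than an ether oxygen, and that the polarization should stay moderate. The forecaster concluded that N7-C4 should run ahead of N5-C2. Both distances should still be long at the transition state, with N5-C2 the longer of the two.

The barrier came next. The forecaster argued that the dipole would have to bend and give up some delocalization, and that this should cost real energy. It expected a clearly exothermic reaction, since two pi bonds would become two sigma bonds. The forecaster reasoned that such a step should keep the transition state from being late. It pictured the ring as already taking shape while both distances stayed long. The forecaster concluded that the transition state should be central.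

I want three things from the calculation: a height, two lengths, and a look at the transition state. I take the height first. Unless the sentence names something else, read every energy as electronic energy at ωB97X-D/def2-TZVP on geometries from B3LYP-D3(BJ)/def2-SVP in the gas phase and every barrier as measured from the separated molecules. First comes a 15.5 kcal/mol barrier at B3LYP-D3(BJ)/def2-SVP in the gas phase, in electronic energy, above the separated molecules. I split that climb into its parts. The 22.4 kcal/mol of electronic energy to distort partner A, the 11.0 kcal/mol of electronic energy to distort partner B and the electronic interaction energy of -17.9 kcal/mol between them add up to the barrier of 15.5 kcal/mol in electronic energy above the separated molecules at B3LYP-D3(BJ)/def2-SVP in the gas phase. The electronic distortion energy of partner B at B3LYP-D3(BJ)/def2-SVP in the gas phase, 11.0 kcal/mol, is smaller than that of partner A, 22.4 kcal/mol. Now the height that the forecast spoke to. The calculation settles at a 24.6 kcal/mol barrier at ωB97X-D/def2-TZVP//B3LYP-D3(BJ)/def2-SVP in the gas phase, in electronic energy, above the separated molecules. The blind forecast of 21.0 kcal/mol for the barrier in electronic energy above the separated molecules at ωB97X-D/def2-TZVP//B3LYP-D3(BJ)/def2-SVP in the gas phase was 3.6 kcal/mol too low. The step as a whole carries a reaction energy of -28.5 kcal/mol at ωB97X-D/def2-TZVP//B3LYP-D3(BJ)/def2-SVP in the gas phase, in electronic energy, between the separate, relaxed molecules of the two sides.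

I move on to the geometry. Take the bond from the aryl nitrogen to the methylene end. The optimised structure has N7-C4 measuring 2.12 Å at the transition state. The forecast of 2.10 Å for N7-C4 was 0.02 Å too short, which counts as a hit. Then the bond at the acetoxy carbon. Here I find N5-C2 measuring 2.13 Å. The forecast of 2.35 Å for N5-C2 was 0.22 Å too long. N7-C4 at the transition state, 2.12 Å, and N5-C2, 2.13 Å, are about the same. For scale, I look at the finished ring, with N7-C4 measuring 1.46 Å at the product end of the path and N5-C2 measuring 1.48 Å.

How far have the bonds come? Bond orders are Wiberg bond orders in the IAO basis, at B3LYP-D3(BJ)/def2-SVP. I read a bond order of 0.34 for N7-C4 at the transition state and a bond order of 0.36 for N5-C2. The bonds inside the two partners show a bond order of 1.39 for N7-N9, a bond order of 1.52 for C4-C2 and a bond order of 2.09 for N5-N9. The path runs in one stage. Along the path N5-C2 and N7-C4 change together. N7-C4 has covered 35% of the way to its product bond order at the transition state. N5-C2 has covered 36% of the way to its product bond order. On average the two forming bonds stand at 36% of their change in bond order. The blind forecast that the transition state would be central does not hold: the transition state is early.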